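`C[C:9](N)=[CH2:6].O/[CH:7]=[CH:2]/[OH:4]`

What happens to the barrier, and to the transition state, when the methyl group on C9 of an alkene is exchanged for an amino group? The two reactions in question are `C[C:9](N)=[CH2:6].O/[CH:7]=[CH:2]/[OH:4]>>C[C:9](N)([CH3:6])[CH:7](O)[CH:2]=[O:4]` for the amino member and `C[C:9](C)=[CH2:6].O/[CH:7]=[CH:2]/[OH:4]>>C[C:9](C)([CH3:6])[CH:7](O)[CH:2]=[O:4]` for the methyl member. The enediol `O/[CH:7]=[CH:2]/[OH:4]` is common to both. In each case C9-C7 forms, C6-H4 forms and O4-H4 breaks, and the reacting atoms make up a ring of six atoms at the transition state. The varied group sits directly on C9, an atom that receives a new bond. How high is each barrier? Which of the three bonds responds to the exchange?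

As to conventions, energies are given in electronic energy at ωB97M-V/def2-TZVP//B3LYP-D3(BJ)/def2-SVP in the gas phase, unless something else is named, and a barrier is counted from the complex of the two partners. The calculation finds that going from the methyl member to the amino member lowers the barrier in electronic energy above the complex of the two partners at ωB97M-V/def2-TZVP//B3LYP-D3(BJ)/def2-SVP in the gas phase by 5.1 kcal/mol, from 27.8 kcal/mol to 22.7 kcal/mol.

The bond at the substituted carbon, C9-C7, is the natural place to start. For what comes next, bond orders are Wiberg bond orders in the IAO basis, at B3LYP-D3(BJ)/def2-SVP. According to the calculation, the share of its change in bond order that C9-C7 has made at the transition state of the amino member, 16%, is smaller than that at the transition state of the methyl member, 27%. In terms of distance, the calculation gives that C9-C7 at the transition state of the methyl member, 2.46 Å, is shorter than that bond at the transition state of the amino member, 2.63 Å.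

The hydrogen transfer is the other part of the event. H4 arrives at C6, the neighbour of C9, and the calculation gives that the share of its change in bond order that C6-H4 has made at the transition state of the methyl member, 49%, is smaller than that at the transition state of the amino member, 55%. On the oxygen side of the transfer, the calculation finds that O4-H4 at the transition state of the amino member, 1.34 Å, is longer than that bond at the transition state of the methyl member, 1.27 Å.

Within each member, how do the bonds stand relative to one another? For the amino case the calculation gives that at the transition state of the amino member, C6-H4 is further along than C9-C7, and O4-H4 and C6-H4 are about equally far along at the transition state of the amino member. For the methyl case it gives that C6-H4 is further along than C9-C7 at the transition state of the methyl member, and O4-H4 and C6-H4 are about equally far along at the transition state of the methyl member. As to position along the path, the calculation finds that the transition state is central in both members.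

Where does each step end? By the calculation, the reaction energy in electronic energy between the minima at the two ends of the path at ωB97M-V/def2-TZVP//B3LYP-D3(BJ)/def2-SVP in the gas phase for the methyl member, -30.5 kcal/mol, is lower than that for the amino member, -26.0 kcal/mol.

And the C9-C7 distance at the transition state beside the barrier?

In this pair the lower barrier in electronic energy above the complex of the two partners at ωB97M-V/def2-TZVP//B3LYP-D3(BJ)/def2-SVP in the gas phase goes with the longer C9-C7 distance at the transition state.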